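`O=[N+]([O-])c1cccc([C:4](/[CH:1]=[CH:7]\[CH3:9])=[O:8])c1`

Let us begin with what stands around the reacting atoms. C4 carries the carbonyl oxygen O8 and a benzene ring with a nitro group meta to it. C4 is also joined to C1, C1 is double-bonded to C7, and C7 bears the methyl carbon C9, drawn cis to the carbonyl group. We write the step out: `O=[N+]([O-])c1cccc([C:4](/[CH:1]=[CH:7]\[CH3:9])=[O:8])c1>>O=[N+]([O-])c1cccc(/[C:4](=[CH:1]/[CH:7]=[CH2:9])[OH:8])c1`.

As drawn, from left to right, this step is a [1,5] sigmatropic shift of hydrogen from a methyl group, cis to the carbonyl group, to the oxygen of an enone or enal, giving a dienol.

Reading the two sides, the H9-C9 bond breaks and the H9-O8 bond forms. C9-C7 rises to a double bond and C7-C1 drops to a single bond, C1-C4 rises to a double bond and C4-O8 drops to a single bond.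

The saddle point and the minima on both sides are optimised at B3LYP-D3(BJ)/def2-SVP, and every other level we discuss is a single point on those geometries. So we have two questions for the board. How high is the barrier, and what is the reaction energy? And how far do these two numbers differ from one level to another?

Here the level is B3LYP-D3(BJ)/def2-SVP in the gas phase, energies are told in electronic energy and a barrier is measured from the reactant at its lowest located minimum, save where something else is named. For the hydrogen's passage from C9 to O8, the calculation has a 27.4 kcal/mol barrier in electronic energy above the reactant at its lowest located minimum at B3LYP-D3(BJ)/def2-SVP in the gas phase. Between the two ends of the step we write a 9.4 kcal/mol reaction energy in electronic energy between the reactant and the product, each at its lowest located minimum at B3LYP-D3(BJ)/def2-SVP in the gas phase.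

Now we keep the functional of the geometry's own level and take another basis set. On the same geometries we have a 31.1 kcal/mol barrier in electronic energy above the reactant at its lowest located minimum at B3LYP-D3(BJ)/6-31G(d)//B3LYP-D3(BJ)/def2-SVP in the gas phase. For the two ends of the step we have a 14.1 kcal/mol reaction energy in electronic energy between the reactant and the product, each at its lowest located minimum at B3LYP-D3(BJ)/6-31G(d)//B3LYP-D3(BJ)/def2-SVP in the gas phase. With B3LYP-D3(BJ)/def2-SVP as the reference, B3LYP-D3(BJ)/6-31G(d)//B3LYP-D3(BJ)/def2-SVP gives a barrier, counted from the reactant at its lowest located minimum, that is 3.7 kcal/mol higher, in electronic energy in the gas phase.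

Next come two levels that share another functional and differ in basis set. We start with the one that has the basis set of the geometry's own level. On the board goes a 29.8 kcal/mol barrier in electronic energy above the reactant at its lowest located minimum at ωB97X-D/def2-SVP//B3LYP-D3(BJ)/def2-SVP in the gas phase. Beside it we put an 11.0 kcal/mol reaction energy in electronic energy between the reactant and the product, each at its lowest located minimum at ωB97X-D/def2-SVP//B3LYP-D3(BJ)/def2-SVP in the gas phase. With B3LYP-D3(BJ)/def2-SVP as the reference, ωB97X-D/def2-SVP//B3LYP-D3(BJ)/def2-SVP gives a barrier, counted from the reactant at its lowest located minimum, that is 2.4 kcal/mol higher, in electronic energy in the gas phase.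

For the second of the pair we note a 30.9 kcal/mol barrier in electronic energy above the reactant at its lowest located minimum at ωB97X-D/6-311+G(d,p)//B3LYP-D3(BJ)/def2-SVP in the gas phase. The two ends of the step stand apart by a 10.2 kcal/mol reaction energy in electronic energy between the reactant and the product, each at its lowest located minimum at ωB97X-D/6-311+G(d,p)//B3LYP-D3(BJ)/def2-SVP in the gas phase. With B3LYP-D3(BJ)/def2-SVP as the reference, ωB97X-D/6-311+G(d,p)//B3LYP-D3(BJ)/def2-SVP gives a barrier, counted from the reactant at its lowest located minimum, that is 3.5 kcal/mol higher, in electronic energy in the gas phase.

Two further functionals remain, and they share one basis set. With ωB97M-V/def2-TZVP we write down a 30.3 kcal/mol barrier in electronic energy above the reactant at its lowest located minimum at ωB97M-V/def2-TZVP//B3LYP-D3(BJ)/def2-SVP in the gas phase. Its entry for the two ends is a 9.5 kcal/mol reaction energy in electronic energy between the reactant and the product, each at its lowest located minimum at ωB97M-V/def2-TZVP//B3LYP-D3(BJ)/def2-SVP in the gas phase. With B3LYP-D3(BJ)/def2-SVP as the reference, ωB97M-V/def2-TZVP//B3LYP-D3(BJ)/def2-SVP gives a barrier, counted from the reactant at its lowest located minimum, that is 2.9 kcal/mol higher, in electronic energy in the gas phase.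

Last on the board, on those same geometries, comes a 29.3 kcal/mol barrier in electronic energy above the reactant at its lowest located minimum at M06-2X/def2-TZVP//B3LYP-D3(BJ)/def2-SVP in the gas phase. The step as a whole has a 6.7 kcal/mol reaction energy in electronic energy between the reactant and the product, each at its lowest located minimum at M06-2X/def2-TZVP//B3LYP-D3(BJ)/def2-SVP in the gas phase. With B3LYP-D3(BJ)/def2-SVP as the reference, M06-2X/def2-TZVP//B3LYP-D3(BJ)/def2-SVP gives a barrier, counted from the reactant at its lowest located minimum, that is 1.9 kcal/mol higher, in electronic energy in the gas phase.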